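Read the groups off the drawing, `CC[C:4]1=[C:8](C(=O)OC)[C:1](=[O:2])[C:10](=[O:5])[N:6]1C>>CC/[C:4]([C:8](C(=O)OC)=[C:1]=[O:2])=[N:6]\C.[C-:10]#[O+:5]`: an ethyl group sits on C4, an ester group on C8 and a methyl group on N6. As drawn, from left to right, this step is a loss of carbon monoxide from a pyrrole-2,3-dione to an imidoylketene. What is the molecule on the left? `CC[C:4]1=[C:8](C(=O)OC)[C:1](=[O:2])[C:10](=[O:5])[N:6]1C` is a five-membered ring built from N6, C4, C8, C1 and C10, with a double bond between C4 and C8. C1 and C10 are neighbouring carbonyl carbons, C1 bearing O2 and C10 bearing O5, and C10 is the ring carbon bonded to N6. And on the right? You find two molecules. One is the open chain `CC/[C:4](=[N:6]\C)[C:8](=[C:1]=[O:2])C(=O)OC`, an imine with N6 as its nitrogen and a ketene made of C8, C1 and O2. The other is `[C-:10]#[O+:5]`, carbon monoxide, made of C10 and O5, drawn with a triple bond, a formal negative charge on C10 and a formal positive charge on O5. Which bonds are gone? N6-C10 breaks and C10-C1 breaks, which takes C10 out of the ring and opens it. Which bonds are new? No pair of atoms that stood apart on the left is bonded on the right. Between atoms already bonded, N6-C4 rises to a double bond, C1-C8 rises to a double bond, and C8-C4 drops to a single bond. Electronic energies in the gas phase are used throughout; both levels are run on one set of geometries, from B3LYP-D3(BJ)/def2-SVP; by reaction energy is meant the difference between the separate, relaxed molecules of the two sides. This step's reaction energy is 41.9 kcal/mol at B3LYP-D3(BJ)/def2-SVP and 33.3 kcal/mol at B3LYP-D3(BJ)/def2-TZVP: a shift of -8.6 kcal/mol. Within the class, over 226 counted steps, shifts run from -9.6 kcal/mol to -8.5 kcal/mol in eight cases of ten, with a median of -9.1 kcal/mol; among those counted, this step lies inside that span. On a further step of the class, take 9.1 kcal/mol off its reaction energy at B3LYP-D3(BJ)/def2-SVP to estimate the one at B3LYP-D3(BJ)/def2-TZVP, with a margin of 0.6 kcal/mol (how far the span above reaches from its median); what the margin covers is the shift's spread among the counted steps, not the error of either level. Worked on this step, 41.9 kcal/mol less 9.1 kcal/mol makes 32.8 kcal/mol; the value computed at B3LYP-D3(BJ)/def2-TZVP is 33.3 kcal/mol; the difference, 0.5 kcal/mol, is inside the margin.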